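`C[SiH:9](C)[C:4](c1ccccc1F)=[O:1]`

Si9-C4 and Si9-O1 are the two bonds at stake in `C[SiH:9](C)[C:4](c1ccccc1F)=[O:1]>>C[SiH:9](C)[O:1][C:4]c1ccccc1F`. As drawn, from left to right, this step is a 1,2-shift of silicon from carbon to oxygen in an acylsilane. The molecule on the left is a carbonyl compound: C4 is double-bonded to O1, and C4 is also bonded to Si9 and to an aromatic ring. Si9 belongs to a dimethylsilyl group, with two methyl groups and one hydrogen on the silicon. The ring is a benzene ring with one fluorine, placed on the ring carbon next to the one that bears C4. The molecule on the right holds the same atoms, joined differently. The new bond is Si9-O1, and Si9-C4 is gone. C4-O1 drops to a single bond. O1 starts with a single neighbour, C4, and ends as a bridge between silicon and carbon, the oxygen of a silyl ether link. C4 starts with three neighbours and ends with two, O1 and the ring, with no hydrogen on it and no formal charge. That is a carbene carbon, and the product is a siloxycarbene. Silicon has four neighbours on each side, with O1 in the place of C4. Each side of the arrow holds one neutral molecule.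

Geometries, harmonic frequencies and energies are all computed at B3LYP-D3(BJ)/def2-SVP in the gas phase; in this class one molecule becomes another; both reaction energies are differences between the reactant and the product, each at its lowest located minimum, product side less reactant side; free energies are for ideal gases at 298.15 K, each species at 1 atm. This step has an electronic reaction energy of 32.4 kcal/mol; in free energy it stands at 31.0 kcal/mol: a correction of -1.4 kcal/mol. -0.8 kcal/mol is the entropy term by itself: with the count of molecules unchanged, translation carries over and rotation nearly so; the remaining -0.6 kcal/mol of the correction comes from zero-point energy and thermal enthalpy. Class aside, over 14,077 computed steps in which one molecule becomes another, none larger than 26 non-hydrogen atoms, around a median of 0.0 kcal/mol, four in five of the corrections lie from -1.7 kcal/mol to +2.8 kcal/mol; where no class is known, nothing is added to the electronic reaction energy; keep a margin of 2.8 kcal/mol. For the 105 steps counted in this class alone the correction has a median of -0.8 kcal/mol and spans -1.5 kcal/mol to -0.1 kcal/mol in four cases of five; this step lies inside that range. For a further step of the class: take 0.8 kcal/mol off its electronic reaction energy to obtain the one in free energy; margin 0.7 kcal/mol (how far that range reaches from its median); the two margins come from how far the corrections scatter; the error of the level itself is in neither. On this step the coarser rule adds nothing: 32.4 kcal/mol against 31.0 kcal/mol computed, 1.4 kcal/mol apart, inside the coarser rule's margin of 2.8 kcal/mol. With the class's median instead, 32.4 kcal/mol less 0.8 kcal/mol makes 31.6 kcal/mol, 0.6 kcal/mol away from the computed 31.0 kcal/mol, inside the class's margin of 0.7 kcal/mol; the nearer estimate is the class's.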